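Put yourself in the seat of somebody who has only the drawings. On seeing them, the forecaster thought of a transfer of two hydrogens between two neutral molecules, both moving within one ring of reacting atoms. Here is the reaction with its labels: `C[CH:2]=[O:8].N[NH:6][CH3:7]>>N[N:6]=[CH2:7].C[CH2:2][OH:8]`. Read it off as drawn. The bonds N6-H6 and C7-H7 break. The bonds H6-C2 and H7-O8 form. The methyl-bearing hydrazine `CNN` ends as `C=NN`, and the aldehyde `CC=O` ends as `CCO`. The reacting atoms form a ring of six atoms at the transition state.

What did the forecaster make of the pairing? It reasoned that a carbonyl group would most naturally take the carbon-bound hydrogen at its carbon and the nitrogen-bound hydrogen at its oxygen. The forecaster judged that the pairing given here runs the other way round. It reasoned that neither breaking bond would be polarised for its role, so that the transition state should get scant help from charge. The forecaster concluded that both hydrogens would have to move nearly synchronously. From that it expected a barrier above what the natural pairing would show.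

How far along should the saddle point lie? The forecaster argued that the bonds traded away and the bonds won should roughly balance. It expected a reaction close to thermoneutral and guessed a central transition state. For H7 the forecaster pictured a stretched bond to C7 and a still long bond to O8, and it expected H7 to be roughly midway yet slightly closer to the oxygen.

Now you may turn to the calculation, and names come before numbers: partner A is `[CH3:7][NH:6]N`, which bears H7, H6, N6 and C7, and partner B is `C[CH:2]=[O:8]`, which bears C2 and O8. Start with the geometry around H7. The breaking bond starts with C7-H7 at 1.11 Å at the reactant end of the path, and the optimised saddle point has C7-H7 at 1.25 Å at the transition state. The forecast of 1.40 Å for C7-H7 is 0.15 Å longer than the calculated value and counts as a hit. And the other side of the same hydrogen? There the structure shows H7-O8 at 1.37 Å, on the way to H7-O8 at 0.97 Å at the product end of the path. On this distance, the blind forecast of 1.22 Å for H7-O8 at the transition state is 0.15 Å shorter than the calculated value and counts as a hit. Even so, the guess that H7 would be slightly closer to the oxygen does not hold: it lies closer to C7. For the second hydrogen, H6, the saddle point has N6-H6 at 1.45 Å and H6-C2 at 1.25 Å.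

How far has each bond come? You need one convention to answer that: by bond order is meant the Wiberg bond order in the IAO basis, by charge the IAO charge, at B3LYP-D3(BJ)/def2-SVP. Counted this way, N6-H6 stands at 61% of its change in bond order at the transition state, and H6-C2 stands at 61% of its change in bond order. For the hydrogen H7, C7-H7 stands at 37% of its change in bond order, and H7-O8 stands at 37% of its change in bond order. So H6 is ahead of H7, and the two hydrogens move less synchronously than the forecaster expected. Over the whole ring, the four forming and breaking bonds have made 49% of their change in bond order on average. As for the place of the saddle point on the path, the blind forecast that the transition state would be central holds: the saddle point is central.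

That leaves the energies, and you need a second convention for them: the level is ωB97M-V/def2-TZVP//B3LYP-D3(BJ)/def2-SVP in the gas phase and the energies are given in electronic energy, unless something else is named; a barrier is counted from the complex of the two partners. The two ends of the path are separated by a 1.0 kcal/mol reaction energy in electronic energy between the minima at the two ends of the path at ωB97M-V/def2-TZVP//B3LYP-D3(BJ)/def2-SVP in the gas phase. What does it cost to bring each molecule into shape? A look at the two partners separately says that the 54.9 kcal/mol of electronic energy to distort partner A, the 20.7 kcal/mol of electronic energy to distort partner B and the electronic interaction energy of -40.2 kcal/mol between them add up to the barrier of 35.4 kcal/mol in electronic energy above the separated molecules at B3LYP-D3(BJ)/def2-SVP in the gas phase. How high, finally, is the climb from the complex? The computed path has a barrier of 52.6 kcal/mol in electronic energy above the complex of the two partners at ωB97M-V/def2-TZVP//B3LYP-D3(BJ)/def2-SVP in the gas phase. The blind forecast of 44.0 kcal/mol for the barrier in electronic energy above the complex of the two partners at ωB97M-V/def2-TZVP//B3LYP-D3(BJ)/def2-SVP in the gas phase lies 8.6 kcal/mol under the calculated value.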